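`c1csc(/[CH:5]=[CH:6]/[CH:7]=[CH2:9])c1.CO/[CH:2]=[CH:4]/C#N`

Six atoms make up the ring in which the bonds change, C5, C6, C7 and C9 from one molecule and C2 and C4 from the other: `c1csc(/[CH:5]=[CH:6]/[CH:7]=[CH2:9])c1.CO/[CH:2]=[CH:4]/C#N>>CO[C@H:2]1[C@H:5](c2cccs2)[CH:6]=[CH:7][CH2:9][C@@H:4]1C#N`.

As drawn, from left to right, this step is a Diels-Alder reaction.

C9-C4 forms and C5-C2 forms, and these two new bonds close the ring of the product. C4-C2 drops to a single bond, as do C6-C5 and C9-C7, and C7-C6 rises to a double bond. C4 carries the cyano group, C2 the methoxy group and C5 the thiophene ring. The transition state is endo, with the cyano group as the reference group.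

How high is that saddle point? Here the level is ωB97M-V/def2-TZVP//B3LYP-D3(BJ)/def2-SVP in the gas phase, energies are told in electronic energy and a barrier is measured from the separated molecules, save where something else is named. The step faces a barrier that comes to 26.7 kcal/mol in electronic energy above the separated molecules at ωB97M-V/def2-TZVP//B3LYP-D3(BJ)/def2-SVP in the gas phase.

What becomes of that figure beyond the bare electronic energy? Zero-point energy comes in next, and the step then shows a barrier that comes to 28.0 kcal/mol in electronic energy with zero-point energy above the separated molecules at ωB97M-V/def2-TZVP//B3LYP-D3(BJ)/def2-SVP in the gas phase. With enthalpy, the saddle point has a barrier that comes to 27.3 kcal/mol in enthalpy above the separated molecules at ωB97M-V/def2-TZVP//B3LYP-D3(BJ)/def2-SVP in the gas phase. Harmonic free energy brings a barrier that comes to 41.5 kcal/mol in free energy (harmonic, 1 atm) above the separated molecules at ωB97M-V/def2-TZVP//B3LYP-D3(BJ)/def2-SVP in the gas phase.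

How are the soft vibrations treated? The treatment of low modes after Grimme places the entropy of each vibration between that of a harmonic oscillator and that of a free rotor, closer to the rotor the softer the vibration, and it leaves zero-point energy and enthalpy harmonic. This treatment brings a barrier that comes to 42.4 kcal/mol in free energy (low modes after Grimme, 1 atm) above the separated molecules at ωB97M-V/def2-TZVP//B3LYP-D3(BJ)/def2-SVP in the gas phase.

Which standard state is meant? For the other standard state, the harmonic count has a barrier that comes to 39.6 kcal/mol in free energy (harmonic, 1 M) above the separated molecules at ωB97M-V/def2-TZVP//B3LYP-D3(BJ)/def2-SVP in the gas phase, and the count with low modes after Grimme has a barrier that comes to 40.5 kcal/mol in free energy (low modes after Grimme, 1 M) above the separated molecules at ωB97M-V/def2-TZVP//B3LYP-D3(BJ)/def2-SVP in the gas phase.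

From where does the count begin? Up to this point the zero was the separated molecules. The two partners also form a complex at the reactant end of the path, and this minimum is a second zero. From this complex the calculation finds a barrier that comes to 31.2 kcal/mol in electronic energy above the complex of the two partners at ωB97M-V/def2-TZVP//B3LYP-D3(BJ)/def2-SVP in the gas phase. The same zero carries a barrier that comes to 30.4 kcal/mol in enthalpy above the complex of the two partners at ωB97M-V/def2-TZVP//B3LYP-D3(BJ)/def2-SVP in the gas phase. In free energy it carries a barrier that comes to 34.5 kcal/mol in free energy (harmonic, 1 M) above the complex of the two partners at ωB97M-V/def2-TZVP//B3LYP-D3(BJ)/def2-SVP in the gas phase.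

Where does the step lead? The path has a -17.2 kcal/mol reaction energy in electronic energy between the minima at the two ends of the path at B3LYP-D3(BJ)/def2-SVP in the gas phase. The path also has a -24.7 kcal/mol reaction energy in electronic energy between the minima at the two ends of the path at ωB97M-V/def2-TZVP//B3LYP-D3(BJ)/def2-SVP in the gas phase.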